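In `C[C:9]#[N+:2][O-:3].C[C:5](C)=[N:6]CC#N>>C[C:9]1=[N:2][O:3][C:5](C)(C)[N:6]1CC#N`, what does it take to make C9-N6 and O3-C5, and what stands at each reacting atom?

The step drawn here, read from left to right, is a 1,3-dipolar cycloaddition of a nitrile oxide to an imine.

C9-N6 and O3-C5 are the two new bonds on the product side, and no connection between atoms is gone from it. The nitrile oxide `C[C:9]#[N+:2][O-:3]` carries the sequence C9, N2, O3, with a methyl group on C9, a triple bond between C9 and N2, a formal positive charge on N2 and a formal negative charge on O3. The imine `C[C:5](C)=[N:6]CC#N` has a double bond between C5 and N6; C5 carries two methyl groups, and N6 carries a cyanomethyl group through its methylene end. The product `C[C:9]1=[N:2][O:3][C:5](C)(C)[N:6]1CC#N` is a neutral molecule with a five-membered ring of C9, N2, O3, C5 and N6, and it has no formal charges. C9-N2 drops to a double bond, and N6-C5 drops to a single bond. C9 is now bonded to N2, N6 and its methyl carbon; C5 to O3, N6 and both methyl carbons; N6 to C9, C5 and the methylene carbon.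

Reaction energies are differences between the separate, relaxed molecules of the two sides; the two levels differ in how the energy is computed, not in the structures: the geometries are those of B3LYP-D3(BJ)/def2-SVP; the comparison is of electronic energies in the gas phase. From B3LYP-D3(BJ)/def2-SVP to ωB97M-V/def2-TZVP this step's reaction energy goes from -41.5 kcal/mol to -45.7 kcal/mol: a shift of -4.2 kcal/mol. In this class, with 74 steps counted, the same change of level shifts the reaction energy by -4.7 kcal/mol in the median, by -6.1 kcal/mol to -3.9 kcal/mol in eight of ten; this step is among those counted and lies inside that span. For a further step of this class, the class's rule gives that step's reaction energy at ωB97M-V/def2-TZVP as the one at B3LYP-D3(BJ)/def2-SVP less 4.7 kcal/mol, allowing 1.4 kcal/mol (how far that span reaches from its median); the margin is on the shift between the two levels alone, not on how accurate either level is. This step by the rule: -41.5 kcal/mol less 4.7 kcal/mol comes to -46.2 kcal/mol; the value computed at ωB97M-V/def2-TZVP is -45.7 kcal/mol, a gap of 0.5 kcal/mol, inside the margin.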